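`CC(=O)OC[C:5]1=[CH:1][C@H:2](C)[S:4](=O)(=O)[CH2:6]1>>CC(=O)OC[C:5](/[CH:1]=[CH:2]/C)=[CH2:6].O=[S:4]=O`

`C[C@H:2]1[CH:1]=[C:5](C(=O)C(F)(F)F)[CH2:6][S:4]1(=O)=O>>C/[CH:2]=[CH:1]/[C:5](C(=O)C(F)(F)F)=[CH2:6].O=[S:4]=O`

The two reactions drawn here belong to one class: read from left to right, each is a cheletropic loss of sulfur dioxide from a 3-sulfolene to a diene.

One thing differs between the two structures: the group on C5. The acetoxymethyl member has a methylene there, bonded through oxygen to an acetyl group; the trifluoroacetyl member has a carbonyl carbon there, bearing a trifluoromethyl group. The rest of the drawing is shared. Each reactant is a five-membered ring of C1, C2, S4, C6 and C5. S4 is a sulfone sulfur with two oxygens, C2 carries a methyl group, and C1-C5 is the ring's double bond.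

Two bonds break, C2-S4 and C6-S4, and no new bond forms between separate atoms. C2-C1 rises to a double bond. C5-C6 rises to a double bond. C1-C5 drops to a single bond. The changed group sits on C5, an atom where neither breaking bond ends, and C5 is next to C6, one of the two carbons that lose S4.

S4 leaves with its two oxygens as sulfur dioxide. The other product of each member is an open-chain diene: C5 holds the group and a methylene end, C6, and the chain runs on through C1 to C2, which keeps its methyl group.

Both members' barriers are counted from the reactant at its lowest located minimum; no lower barrier is named where the two lie within 1.0 kcal/mol; the level and the medium stay the same throughout: B3LYP-D3(BJ)/def2-SVP, in the gas phase; both kinds of energy rest on the geometries computed at B3LYP-D3(BJ)/def2-SVP, and the harmonic frequencies are computed there too; the free energies are for 298.15 K, each molecule taken as an ideal gas at 1 atm.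

The acetoxymethyl member's barrier stands at 16.2 kcal/mol and the trifluoroacetyl member's at 19.4 kcal/mol in electronic energy, a gap of 3.2 kcal/mol with the acetoxymethyl member as the lower.

In free energy, the acetoxymethyl member has a barrier of 15.0 kcal/mol and the trifluoroacetyl member one of 16.5 kcal/mol; the gap is 1.5 kcal/mol, and the lower barrier is the acetoxymethyl member's.

The change from electronic energy to free energy moves the acetoxymethyl member's barrier by -1.2 kcal/mol and the trifluoroacetyl member's by -2.9 kcal/mol; the gap between the two, counted as the trifluoroacetyl member's barrier less the acetoxymethyl member's, changes from +3.2 kcal/mol to +1.5 kcal/mol, by 1.7 kcal/mol.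

Over 397 counted pairs, made of 293 reactions of this class, a gap moves by 0.4 kcal/mol in the median where a barrier moves by 2.5 kcal/mol (sizes alone), and by 1.2 kcal/mol or less in eight pairs of ten; the order that is called in electronic energy, in 225 pairs, stands in free energy in 179, is turned round in none and is too close to call in 46; this pair is one of those counted.

Turning to a further pair of the class, carry the gap over from electronic energy to free energy unchanged and allow 1.2 kcal/mol, which covers eight cases of ten; a barrier by itself moves by 2.5 kcal/mol in the median, at least twice as far as a gap (0.4 kcal/mol); the 1.2 kcal/mol comes from the spread of the gaps' moves and says nothing of the error of the harmonic treatment.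

Here the gap moves by 1.7 kcal/mol, which is beyond the allowance of 1.2 kcal/mol; the acetoxymethyl member has the lower barrier in electronic energy and in free energy alike: the order holds.

How often such an estimate holds was counted on some computed cases of the class; for further cases it may hold less often.

Outside that comparison, on the same geometries, the more reliable ωB97M-V/def2-TZVP gives electronic barriers of 30.7 kcal/mol for the acetoxymethyl member and 33.1 kcal/mol for the trifluoroacetyl member.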